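`C[C:9](=O)[NH2:6].C=[C:1]1N[C:2]1=C`

Bonds to make and break: C9-C2, N6-C1, C1-C2 and C9-N6, all in `C[C:9](=O)[NH2:6].C=[C:1]1N[C:2]1=C>>C=[C:1](N[C:2](=C)[C:9](C)=O)[NH2:6]`. Its class: steps of two public data sets, computed anew, in which bonds between the same elements form, break and change their order in the same pattern.

The partner on the left is acetamide, `C[C:9]([NH2:6])=O`. C9 is its carbonyl carbon, and it carries a methyl group, the oxygen and the amino nitrogen N6, which has two hydrogens on it. The partner on the right, `C=[C:1]1N[C:2]1=C`, is a ring of three atoms: C1, C2 and a nitrogen that bears one hydrogen. C1 and C2 are bonded to each other and to that nitrogen, and each of them carries a methylene group through an exocyclic double bond. Those two methylene groups are the only substituents on the ring carbons.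

Now the changes, one partner at a time. In the amide, C9-N6 breaks, which takes the amino nitrogen off the carbonyl carbon. In the ring, C1-C2 breaks, and the three-membered ring is lost. The two carbons stay linked through the ring nitrogen. N6-C1 forms and C9-C2 forms, so each piece of the amide ends up on a different carbon of the former ring. At the saddle point, the reacting atoms C1, C2, C9 and N6 form a ring of four atoms, and its four sides are exactly these four bonds.

The product, `C=[C:1]([NH2:6])N[C:2](=C)[C:9](C)=O`, is an open chain with C9-C2 and N6-C1 as its new bonds. C1 now bears the amino group, its methylene group and the chain nitrogen. C2 bears its methylene group, the same nitrogen and C9, which is now a ketone carbon carrying the methyl group.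

Gas phase, electronic energies, barriers from the separated molecules; the geometries come from B3LYP-D3(BJ)/def2-SVP. 65.1 kcal/mol at B3LYP/def2-SVP, 57.9 kcal/mol at B3LYP-D3(BJ)/def2-SVP: this step's barrier moves by -7.2 kcal/mol between the two. In its class, 34 steps computed alike, the same change comes to -8.1 kcal/mol in the median and to between -9.6 kcal/mol and -6.8 kcal/mol in eight of ten: this step lies inside that span. Add the class's median to a barrier at B3LYP/def2-SVP: in eight of ten or more of these steps the sum lay within 1.5 kcal/mol of the barrier at B3LYP-D3(BJ)/def2-SVP; on a next step of the class allow for as much. On this step itself 65.1 kcal/mol with the median added gives 57.0 kcal/mol, 0.9 kcal/mol from the 57.9 kcal/mol at B3LYP-D3(BJ)/def2-SVP: within that allowance; taken as it is, the barrier at B3LYP/def2-SVP misses that at B3LYP-D3(BJ)/def2-SVP by 7.2 kcal/mol; this step is itself among the 34 steps counted.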